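The step is drawn as `C[C@H]1[C@H](C=O)[C@@H:4]2[CH:3]=[CH:6][C@H:7]1[C:8](=O)[O:1]2>>O=[C:8]=[O:1].C[C@H]1[C@H](C=O)[CH:4]=[CH:3][CH:6]=[CH:7]1`. C4 carries the oxygen O1 and stands next to the ring carbon with the formyl group. C7 carries the carbonyl carbon C8 and stands next to the ring carbon with the methyl group. O1 and C8 form a lactone bridge between C4 and C7. The carbocycle spanned by this bridge is six-membered, and C6-C3 is its double bond. As drawn, from left to right, this step is a retro-Diels-Alder loss of carbon dioxide from the bicyclic adduct of a 2-pyrone and an alkene. C7-C8 and C4-O1 break, and C8 leaves with O1 as carbon dioxide. O1-C8 rises to a double bond. C7-C6 and C3-C4 each rise to a double bond, and C6-C3 drops to a single bond.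

How high is the saddle point on this way, in which kind of energy, and counted from which minimum? The level is ωB97M-V/def2-TZVP//B3LYP-D3(BJ)/def2-SVP in the gas phase and the energies are given in electronic energy, unless something else is named; a barrier is counted from the reactant at its lowest located minimum. The step faces a 39.3 kcal/mol barrier at ωB97M-V/def2-TZVP//B3LYP-D3(BJ)/def2-SVP in the gas phase, in electronic energy, above the reactant at its lowest located minimum. With the zero-point term in place, the step has a 36.9 kcal/mol barrier at ωB97M-V/def2-TZVP//B3LYP-D3(BJ)/def2-SVP in the gas phase, in electronic energy with zero-point energy, above the reactant at its lowest located minimum. Enthalpy brings a 37.2 kcal/mol barrier at ωB97M-V/def2-TZVP//B3LYP-D3(BJ)/def2-SVP in the gas phase, in enthalpy, above the reactant at its lowest located minimum.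

The free energy of activation is the difference in Gibbs energy between the saddle point and the reactant at a stated temperature and standard state, the quantity that enters the rate of a step. With every vibration treated harmonically, the step has a 36.3 kcal/mol barrier at ωB97M-V/def2-TZVP//B3LYP-D3(BJ)/def2-SVP in the gas phase, in free energy (harmonic, 1 atm), above the reactant at its lowest located minimum. Treating the low modes after Grimme gives a 36.5 kcal/mol barrier at ωB97M-V/def2-TZVP//B3LYP-D3(BJ)/def2-SVP in the gas phase, in free energy (low modes after Grimme, 1 atm), above the reactant at its lowest located minimum. With the standard state changed as well, the step has a 36.5 kcal/mol barrier at ωB97M-V/def2-TZVP//B3LYP-D3(BJ)/def2-SVP in the gas phase, in free energy (low modes after Grimme, 1 M), above the reactant at its lowest located minimum. The harmonic counterpart at that standard state is a 36.3 kcal/mol barrier at ωB97M-V/def2-TZVP//B3LYP-D3(BJ)/def2-SVP in the gas phase, in free energy (harmonic, 1 M), above the reactant at its lowest located minimum. The level of the geometries offers the same comparison. At B3LYP-D3(BJ)/def2-SVP in the gas phase, free energy (low modes after Grimme, 1 atm) in place of electronic energy lowers the barrier, counted from the reactant at its lowest located minimum, by 2.8 kcal/mol.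

From where is the barrier counted? One molecule enters the step, and the barriers so far start from that reactant at its lowest located minimum. The path itself begins at a minimum of its own. That starting point carries a 39.1 kcal/mol barrier at ωB97M-V/def2-TZVP//B3LYP-D3(BJ)/def2-SVP in the gas phase, in electronic energy, above the minimum at the reactant end of the path.

Where does the step lead? The step has a reaction energy of -5.3 kcal/mol at ωB97M-V/def2-TZVP//B3LYP-D3(BJ)/def2-SVP in the gas phase, in electronic energy, between the minima at the two ends of the path. The step shows a reaction energy of -8.4 kcal/mol at B3LYP-D3(BJ)/def2-SVP in the gas phase, in electronic energy, between the minima at the two ends of the path.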